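`CC[C:9](C)=[N+:6]=[N-:1].c1cc([C:5]#[CH:7])ccn1>>CC[C@@:9]1(C)[N:6]=[N:1][CH:7]=[C:5]1c1ccncc1`

`CC[C:9](C)=[N+:6]=[N-:1].N#CC[C:5]#[CH:7]>>CC[C@:9]1(C)[N:6]=[N:1][CH:7]=[C:5]1CC#N`

The two reactions drawn here belong to one class: read from left to right, each is a 1,3-dipolar cycloaddition of a diazo compound to an alkyne.

One group is all that separates the two structures: the substituent on C5 of the alkyne. In the 4-pyridyl member C5 carries a pyridine ring, joined through the ring carbon opposite the ring nitrogen; in the cyanomethyl member it carries a methylene bearing a cyano group. That group sits directly on a reacting atom: C5 takes one of the new bonds. The diazo compound is the same in both members. C9 carries a methyl and an ethyl group and is doubly bonded to N6, which bears the formal plus charge, and N6 is doubly bonded to the end nitrogen N1, which bears the formal minus charge. The alkyne has its triple bond between C5 and C7, and C7 is the terminal carbon with its hydrogen. In both members two bonds form, C9-C5 and N1-C7, and none breaks outright. C9-N6 drops to a single bond, and C5-C7 drops to a double bond. The products are five-membered rings running C9, N6, N1, C7, C5, with a double bond between the two nitrogens and another between C7 and C5. C9 is now a ring carbon with four single bonds, still holding its methyl and ethyl groups, and it stands next to C5, which keeps the 4-pyridyl or cyanomethyl group.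

Every barrier below is an electronic energy in the gas phase; which barrier is the lower is said only for gaps over 1.0 kcal/mol; the zero of both barriers is the separated molecules; no structure is optimised anew for either level: the geometries are those of B3LYP-D3(BJ)/def2-SVP.

The 4-pyridyl member comes to a barrier of 6.8 kcal/mol at B3LYP-D3(BJ)/def2-SVP, the cyanomethyl member to one of 8.2 kcal/mol; between the two lies a gap of 1.4 kcal/mol, the 4-pyridyl member being the lower.

For the 4-pyridyl member the barrier at B3LYP-D3(BJ)/def2-TZVP is 9.2 kcal/mol, for the cyanomethyl member it is 10.5 kcal/mol: the two lie 1.3 kcal/mol apart, and the 4-pyridyl member has the lower barrier.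

The change from B3LYP-D3(BJ)/def2-SVP to B3LYP-D3(BJ)/def2-TZVP moves the 4-pyridyl member's barrier by +2.4 kcal/mol and the cyanomethyl member's by +2.3 kcal/mol; with its sign, as the cyanomethyl member's barrier less the 4-pyridyl member's, the gap reads +1.4 kcal/mol and then +1.3 kcal/mol: a move of 0.1 kcal/mol.

Over 407 counted pairs, made of 380 reactions of this class, a barrier's move has a median size of 2.5 kcal/mol, a gap's move one of 0.4 kcal/mol, and eight of ten gaps move by no more than 1.0 kcal/mol; 282 of the pairs have a gap that is called at B3LYP-D3(BJ)/def2-SVP: at B3LYP-D3(BJ)/def2-TZVP the order is kept in 247 of these, turned round in 1 and too close to call in 34; the count takes in this pair too.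

For a further pair of this class, the gap at B3LYP-D3(BJ)/def2-SVP carries over to B3LYP-D3(BJ)/def2-TZVP as it is, within 1.0 kcal/mol in eight cases of ten; a single barrier is another matter: its median move, 2.5 kcal/mol, is at least twice the gap's, 0.4 kcal/mol; these numbers are on the change of level alone, not on how true either level is.

Here the gap moves by 0.1 kcal/mol, which is within the allowance of 1.0 kcal/mol; and the order stands: the lower barrier is the 4-pyridyl member's at B3LYP-D3(BJ)/def2-SVP and at B3LYP-D3(BJ)/def2-TZVP.

How often such an estimate holds was counted on some computed cases of the class; for further cases it may hold less often.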